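`CC(=O)O[C:5]([CH:6]=[CH2:7])=[CH2:4].NC(=O)[CH:8]=[CH2:2]`

Student: How high is the barrier of this cycloaddition, and how does the number depend on the level at which it is evaluated?

Tutor: Start with the ring of atoms in which the bonds change. At the saddle point the reacting atoms C2, C7, C6, C5, C4 and C8 form a ring of six atoms. Four of them belong to the diene `CC(=O)O[C:5]([CH:6]=[CH2:7])=[CH2:4]`, which carries an acetoxy group on C5. The other two, C8 and C2, belong to the alkene `NC(=O)[CH:8]=[CH2:2]`, whose C8 bears the primary amide group. Now read the product `CC(=O)O[C:5]1=[CH:6][CH2:7][CH2:2][C@@H:8](C(N)=O)[CH2:4]1`. C7-C2 is a new bond, and C4-C8 is a new bond as well. C7-C6, C5-C4 and C2-C8 each drop to a single bond, while C6-C5 rises to a double bond. The diene reacts in its s-cis form, and the saddle point located here is the exo one.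

So much can be read off the drawn structures. What they leave open is the energy. How high does the saddle point lie above the two molecules? What does the dispersion term contribute to that number? What do the other levels return for the same step?

A convention is needed before any energy appears: barriers are counted from the separated molecules; unless something else is named they are given in electronic energy, in the gas phase, at B3LYP-D3(BJ)/def2-SVP. The saddle point and the minima on both sides were all optimised at that level, and every other level is a single point on those geometries.

For the geometry's own level the calculation gives a barrier of 8.5 kcal/mol in electronic energy above the separated molecules at B3LYP-D3(BJ)/def2-SVP in the gas phase, and alongside it a reaction energy of -53.3 kcal/mol in electronic energy between the separate, relaxed molecules of the two sides at B3LYP-D3(BJ)/def2-SVP in the gas phase.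

Next, keep the basis set and leave out the dispersion term. The result is a barrier of 18.4 kcal/mol in electronic energy above the separated molecules at B3LYP/def2-SVP//B3LYP-D3(BJ)/def2-SVP in the gas phase. Stated as a shift, at B3LYP-D3(BJ)/def2-SVP, in electronic energy, the D3(BJ) dispersion term lowers the barrier, counted from the separated molecules, by 9.9 kcal/mol. The step then has a reaction energy of -44.0 kcal/mol in electronic energy between the separate, relaxed molecules of the two sides at B3LYP/def2-SVP//B3LYP-D3(BJ)/def2-SVP in the gas phase.

Now put the dispersion term back and exchange the basis set. The single points yield a barrier of 7.5 kcal/mol in electronic energy above the separated molecules at B3LYP-D3(BJ)/6-31G(d)//B3LYP-D3(BJ)/def2-SVP in the gas phase, with a reaction energy of -53.7 kcal/mol in electronic energy between the separate, relaxed molecules of the two sides at B3LYP-D3(BJ)/6-31G(d)//B3LYP-D3(BJ)/def2-SVP in the gas phase.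

The remaining level differs in both respects. Here the step comes out with a barrier of 14.0 kcal/mol in electronic energy above the separated molecules at ωB97X-D/6-311+G(d,p)//B3LYP-D3(BJ)/def2-SVP in the gas phase, next to a reaction energy of -55.2 kcal/mol in electronic energy between the separate, relaxed molecules of the two sides at ωB97X-D/6-311+G(d,p)//B3LYP-D3(BJ)/def2-SVP in the gas phase. As for the shift against the geometry's own level, going from B3LYP-D3(BJ)/def2-SVP to ωB97X-D/6-311+G(d,p)//B3LYP-D3(BJ)/def2-SVP, in electronic energy in the gas phase, raises the barrier, counted from the separated molecules, by 5.5 kcal/mol.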